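`COC(=O)[C:7]#[N+:2][N-:6]C.C1C[C:3](=[O:9])C1`

We have two bonds to make on this board, C7-O9 and N6-C3, and the reaction as drawn is `COC(=O)[C:7]#[N+:2][N-:6]C.C1C[C:3](=[O:9])C1>>COC(=O)[C:7]1=[N:2][N:6](C)[C:3]2(CCC2)[O:9]1`. O9-C3 drops to a single bond: it is double on the left and single on the right. C7-N2 is drawn triple on the left and double on the right.

As drawn, from left to right, this step is a 1,3-dipolar cycloaddition of a nitrile imine to a carbonyl group.

Let us read the partners. In `COC(=O)[C:7]#[N+:2][N-:6]C`, the chain runs from C7 through N2 to N6. C7 carries the ester group, N6 carries a methyl group, N2 bears the formal plus charge and N6 the formal minus. In `C1C[C:3](=[O:9])C1`, C3 is the carbonyl carbon and O9 its oxygen. That ketone is a ring of four carbons. On the right, in `COC(=O)[C:7]1=[N:2][N:6](C)[C:3]2(CCC2)[O:9]1`, O9 stands between C3 and C7, and N6 links C3 to N2. The new ring holds five atoms, and it shares one carbon with the four-membered ring. That shared carbon is C3, so C3 ends up bonded to both O9 and N6. C7 keeps the ester group and N6 keeps its methyl group.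

To follow these atoms we need two conventions. What follows is electronic energy at B3LYP-D3(BJ)/def2-SVP in the gas phase wherever nothing else is named, with each barrier counted from the complex of the two partners. The charges are IAO charges and the bond orders are of Wiberg's kind, in the IAO basis.

Now the path itself. Where does the transition state lie? The transition state lies at 39% of the stretch of the path in which the bonds change. The bonds to read there are C7-O9 and N6-C3. 39% into the stretch of the path in which the bonds change, the electronic energy at B3LYP-D3(BJ)/def2-SVP in the gas phase stands at 16.0 kcal/mol above the complex of the two partners; C7-O9 is 2.01 Å long (bond order 0.27), N6-C3 is 2.25 Å long (0.25).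

How high is the climb from the complex of the two partners? The calculation gives a 16.0 kcal/mol barrier in electronic energy above the complex of the two partners at B3LYP-D3(BJ)/def2-SVP in the gas phase. Beside it stands a 17.8 kcal/mol barrier in electronic energy above the complex of the two partners at ωB97M-V/def2-TZVP//B3LYP-D3(BJ)/def2-SVP in the gas phase.

How much of their change in bond order have the forming bonds C7-O9 and N6-C3 made at the transition state? The two forming bonds have made 26% of their change in bond order at the transition state, on average: by that measure (under 40% early, over 60% late) it is early; where it lies on the way, in per cent of the stretch, is another measure. The path has a single stage.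

Then we return to C7-O9 and N6-C3, the bonds of the new ring. 98% into the stretch of the path in which the bonds change, the electronic energy at B3LYP-D3(BJ)/def2-SVP in the gas phase stands at 26.1 kcal/mol below the complex of the two partners; C7-O9 is 1.41 Å long (bond order 0.98), N6-C3 is 1.59 Å long (0.89). The point at 98% of that stretch is not the path's end: its energy stands 12.0 kcal/mol above the minimum at the product end of the path. The computed step carries a reaction energy of -38.1 kcal/mol in electronic energy between the minima at the two ends of the path at B3LYP-D3(BJ)/def2-SVP in the gas phase.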